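In the reaction drawn as `C[C@@H]1[C@H](O)[CH2:6][O:5]1>>C[C@@H]1[C@H](O)[C-:6]=[O+:5]1.[H][H]`, C6 carries H6a and H6b, and its neighbour O5 is the ring oxygen. The bonds that change in this step: a hydrogen-hydrogen bond forms, two carbon-hydrogen bonds break and a carbon-oxygen single bond becomes a double bond; the members of its class, steps that start from one molecule, drawn from two public data sets and recomputed here, share this pattern. The sorting looks at the changing bonds and at which of them share an atom, at nothing beyond in the molecule; the members hold up to 8 non-hydrogen atoms.

The reactant `C[C@H]1[O:5][CH2:6][C@H]1O` is an oxetane, a saturated cyclic ether whose ring consists of O5, C6 and two other carbons. C6 is a methylene carbon; besides O5 it is bonded to the ring carbon that bears the hydroxyl group. O5 has its second ring bond to the carbon that bears the methyl group, and these two substituted carbons are bonded to each other. Each of them carries one hydrogen and is drawn as a stereocentre. The step takes both hydrogens from C6: C6-H6a breaks and C6-H6b breaks, and in the same step the new H6a-H6b bond forms between the two atoms that leave that carbon. At the saddle point C6, H6a and H6b make up a three-membered ring of reacting atoms, with O5 outside it. One product is dihydrogen, `[H][H]`. The other, `C[C@H]1[O+:5]=[C-:6][C@H]1O`, is new at one bond: O5-C6 rises to a double bond. C6 now bears no hydrogen and a formal negative charge; O5 bears a formal positive charge.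

The two barriers are taken from the minimum at the reactant end of the path; one level serves throughout, B3LYP-D3(BJ)/def2-SVP, for geometries and harmonic frequencies too; free energies are for an ideal gas at 1 atm, 298.15 K; in this class one molecule passes through the saddle point. Zero-point energy, thermal enthalpy and entropy all change on the way up; the first two changes, and minus the temperature times the third, make the electronic barrier a free energy of activation. In electronic energy the barrier is 85.7 kcal/mol, in free energy 79.4 kcal/mol: this step's correction comes to -6.3 kcal/mol. 64 steps counted for the class: a median correction of -6.5 kcal/mol, four in five between -7.2 kcal/mol and -6.1 kcal/mol; this step's correction lies inside that range. An estimate for a further step of the class: its electronic barrier with 6.5 kcal/mol taken off, give or take 0.7 kcal/mol; at least four counted steps in five bear that out. Tried on this step: 85.7 kcal/mol with 6.5 kcal/mol taken off comes to 79.2 kcal/mol; the calculation gives 79.4 kcal/mol: 0.2 kcal/mol off, inside the margin.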